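The question: which bonds change in `C[C@H:1]1[CH:3]=[C:6](c2ccccc2)[CH2:5][O:9][C:4]1=O>>C/[CH:1]=[CH:3]\[C:6](c1ccccc1)=[CH2:5].O=[C:4]=[O:9]`, and what barrier does the calculation find for this step?

As drawn, C1 bears a methyl group and one hydrogen and is a stereocentre; its neighbours in the ring are C3, which bears one hydrogen, and the carbonyl carbon C4. C6 bears the phenyl group and is joined to C3 by a double bond. C5 is a methylene group between C6 and the ring oxygen O9, and O9 is joined to C4, which also carries the carbonyl oxygen outside the ring. As drawn, from left to right, this step is a retro-hetero-Diels-Alder loss of carbon dioxide from a 3,6-dihydro-2-pyranone to a diene.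

The reactant `C[C@H:1]1[CH:3]=[C:6](c2ccccc2)[CH2:5][O:9][C:4]1=O` is a six-membered ring of five carbons and one oxygen, with the ester group and one carbon-carbon double bond inside it. Two ring bonds break: C1-C4, between the methyl-bearing carbon and the carbonyl carbon, and C5-O9, between the methylene carbon and the ring oxygen. Their loss leaves a chain of four carbons, C1, C3, C6 and C5, and a fragment of C4 with its two oxygens. In that fragment O9-C4 rises to a double bond. C4 now bears two doubly bonded oxygens, as carbon dioxide, `O=C=O`. In the chain, C1-C3 rises to a double bond, C6-C5 rises to a double bond, and C3-C6 drops to a single bond. In the diene `[CH2:5]=[C:6](/[CH:3]=[CH:1]\C)c1ccccc1`, the stereocentre at C1 is gone: C1 bears its methyl group cis to C6 across the new double bond, C6 keeps the phenyl group, and C5 is a terminal methylene group.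

Counted from the reactant at its lowest located minimum: electronic energies, gas phase, geometries from B3LYP-D3(BJ)/def2-SVP throughout. The barrier of this step: 46.5 kcal/mol at B3LYP-D3(BJ)/def2-SVP; 52.1 kcal/mol at ωB97M-V/def2-TZVP; the move, +5.6 kcal/mol. Among the 476 steps of its class computed alike the median move is +5.8 kcal/mol; between +4.9 kcal/mol and +7.3 kcal/mol lie eight of ten: this step lies inside that span. Add the class's median to a barrier at B3LYP-D3(BJ)/def2-SVP: in eight of ten or more of these steps the sum lay within 1.5 kcal/mol of the barrier at ωB97M-V/def2-TZVP; on a next step of the class allow for as much. For this step the sum is 52.3 kcal/mol and the barrier at ωB97M-V/def2-TZVP 52.1 kcal/mol: 0.2 kcal/mol apart, within the allowance.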